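`CC(=O)[C:9]#[N+:2][O-:5].CN(C)/[CH:3]=[CH:8]/C#N`

Five atoms make up the ring in which the bonds change: C9, N2 and O5 from one molecule, C3 and C8 from the other. One molecule is `CC(=O)[C:9]#[N+:2][O-:5]`. Its three-atom chain runs from C9 through N2 to O5: C9 is triply bonded to N2, N2 carries a formal positive charge, and O5, singly bonded to N2, carries a formal negative charge. The one substituent on this chain is an acetyl group, attached to C9 through its carbonyl carbon. The other molecule is `CN(C)/[CH:3]=[CH:8]/C#N`. Its carbon-carbon double bond joins C3 and C8, and each of these atoms carries one hydrogen and one group: a dimethylamino group, bonded through its nitrogen, on C3, and a cyano group on C8. As drawn, the two groups stand on opposite sides of the double bond.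

The whole reaction is `CC(=O)[C:9]#[N+:2][O-:5].CN(C)/[CH:3]=[CH:8]/C#N>>CC(=O)[C:9]1=[N:2][O:5][C@H:8](C#N)[C@H:3]1N(C)C`. C9-C3 forms between the acetyl-bearing carbon and the amino-bearing carbon, and O5-C8 forms between the oxygen and the cyano-bearing carbon. In the same step, C9-N2 drops from a triple to a double bond and C3-C8 drops to a single bond.

The product, `CC(=O)[C:9]1=[N:2][O:5][C@H:8](C#N)[C@H:3]1N(C)C`, is a five-membered ring that runs C9, N2, O5, C8, C3 and closes back to C9. The acetyl group remains on C9, which is now a ring carbon. The dimethylamino group remains on C3, the ring neighbour of C9, and the cyano group remains on C8, the ring carbon bonded to O5. C3 and C8 each retain one hydrogen, and both are drawn as stereocentres.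

As drawn, this reaction is a 1,3-dipolar cycloaddition of a nitrile oxide to an alkene; a card of that class is counted over 33 such reactions that we have computed ourselves, each with a path that joins its two ends; all of them pair a nitrile oxide with an (E)-1,2-disubstituted alkene, and vary in the group on the nitrile oxide's carbon and in the (E) group on the beta carbon of the unsaturated nitrile. A barrier counts from the separated molecules; all energies are electronic, at ωB97M-V/def2-TZVP//B3LYP-D3(BJ)/def2-SVP in the gas phase. The card's barriers have a median of 14.0 kcal/mol; eight of ten lie between 10.8 kcal/mol and 21.3 kcal/mol. Tried on its own members, each left out in turn, the median of the others misses the calculated barrier by 4.5 kcal/mol on the mean; 9% of these estimates lie within two kcal/mol. Left out in its turn, this reaction is given 14.0 kcal/mol. Calculated, the barrier is 17.1 kcal/mol. Among the card's barriers this one lies inside the span that holds eight of ten. The estimate came out 3.1 kcal/mol too low, a miss smaller than the card's mean error of 4.5 kcal/mol. At the saddle point, for C9-C3 eight of ten of the card's reactions have 2.04 Å to 2.20 Å, the card estimates 2.14 Å, and the calculation gives 2.01 Å; for O5-C8 eight of ten of the card's reactions have 2.25 Å to 2.45 Å, the card estimates 2.31 Å, and the calculation gives 2.40 Å. The saddle point is early, judged by how far the bond changes have come.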